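What can be taken from the drawing alone, before any energy is trusted? The step as drawn is `CO[Si](OC)(OC)[C:6]([CH2:8][O:9][CH:2]=[CH2:4])=[CH2:7]>>CO[Si](OC)(OC)[C:6](=[CH2:8])[CH2:7][CH2:4][CH:2]=[O:9]`. A trimethoxysilyl group sits on C6, the central carbon of the allyl part, and it is the only substituent on the reacting atoms. C8 carries the ether oxygen O9, and O9 also carries the vinyl carbons C2 and C4. C4 and C7 are bare methylene ends. The C4-C7 bond forms and the O9-C8 bond breaks. In the drawn product, C2-O9 has risen to a double bond in an aldehyde, C8-C6 has risen to a double bond, C2-C4 and C6-C7 have dropped to single bonds, and the silyl group still stands on C6.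

The step drawn here, read from left to right, is a Claisen-type [3,3]-sigmatropic rearrangement of an allyl vinyl or allyl aryl ether, sulfide or amine.

At the transition state the reacting atoms form a ring of six atoms, and its shape is a boat.

What might one have said from this alone? From the structures one would expect a small effect of the silyl group on the barrier. The forecaster reasoned that a group on C6 would neither push into the breaking bond nor draw from the forming one. The forecaster judged that a boat would cost more than a chair. It reasoned that the barrier should be a chair barrier for this kind of ether plus that penalty. The forecaster argued that the reaction energy should stay near that of the unsubstituted parent. It expected a clearly downhill step, with a carbon-oxygen single bond and a carbon-carbon pi bond traded for a carbon-oxygen pi bond and a carbon-carbon single bond.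

Now, what exactly is being counted? The level is ωB97M-V/def2-TZVP//B3LYP-D3(BJ)/def2-SVP in the gas phase and the energies are given in electronic energy, unless something else is named; a barrier is counted from the reactant at its lowest located minimum. For the saddle point the calculation gives a 36.2 kcal/mol barrier in electronic energy above the reactant at its lowest located minimum at ωB97M-V/def2-TZVP//B3LYP-D3(BJ)/def2-SVP in the gas phase. The blind forecast of 36.0 kcal/mol for the barrier in electronic energy above the reactant at its lowest located minimum at ωB97M-V/def2-TZVP//B3LYP-D3(BJ)/def2-SVP in the gas phase came out 0.2 kcal/mol too low, which counts as a hit.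

Is that bare figure the only one worth quoting? Zero-point energy comes next, with a 34.9 kcal/mol barrier in electronic energy with zero-point energy above the reactant at its lowest located minimum at ωB97M-V/def2-TZVP//B3LYP-D3(BJ)/def2-SVP in the gas phase. Enthalpy brings a 34.4 kcal/mol barrier in enthalpy above the reactant at its lowest located minimum at ωB97M-V/def2-TZVP//B3LYP-D3(BJ)/def2-SVP in the gas phase.

The next quantity is the one that enters a rate expression for the step. The first such figure is a 35.9 kcal/mol barrier in free energy (harmonic, 1 atm) above the reactant at its lowest located minimum at ωB97M-V/def2-TZVP//B3LYP-D3(BJ)/def2-SVP in the gas phase. Another treatment of the low modes gives a 35.6 kcal/mol barrier in free energy (low modes after Grimme, 1 atm) above the reactant at its lowest located minimum at ωB97M-V/def2-TZVP//B3LYP-D3(BJ)/def2-SVP in the gas phase. What does the standard state do? Its change gives a 35.9 kcal/mol barrier in free energy (harmonic, 1 M) above the reactant at its lowest located minimum at ωB97M-V/def2-TZVP//B3LYP-D3(BJ)/def2-SVP in the gas phase and a 35.6 kcal/mol barrier in free energy (low modes after Grimme, 1 M) above the reactant at its lowest located minimum at ωB97M-V/def2-TZVP//B3LYP-D3(BJ)/def2-SVP in the gas phase.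

Where does the step lead? The path has a reaction energy of -17.2 kcal/mol in electronic energy between the minima at the two ends of the path at ωB97M-V/def2-TZVP//B3LYP-D3(BJ)/def2-SVP in the gas phase. The same path has a reaction energy of -17.1 kcal/mol in electronic energy between the minima at the two ends of the path at B3LYP-D3(BJ)/def2-SVP in the gas phase. The two sides have a reaction energy of -17.0 kcal/mol in electronic energy between the separate, relaxed molecules of the two sides at ωB97M-V/def2-TZVP//B3LYP-D3(BJ)/def2-SVP in the gas phase. The blind forecast of -19.0 kcal/mol for the reaction energy in electronic energy between the separate, relaxed molecules of the two sides at ωB97M-V/def2-TZVP//B3LYP-D3(BJ)/def2-SVP in the gas phase came out 2.0 kcal/mol too low, which counts as a hit.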